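`C[C@@H]1[C@@H](CO)[C@@H:3]2[CH:5]=[N:4][C@H:1]1[N:7]=[N:8]2>>C[C@@H]1[C@@H](CO)[CH:3]=[CH:5][N:4]=[CH:1]1.[N:8]#[N:7]`

`C[C@@H]1[C@@H](C=O)[C@@H:3]2[CH:5]=[N:4][C@H:1]1[N:7]=[N:8]2>>C[C@@H]1[C@@H](C=O)[CH:3]=[CH:5][N:4]=[CH:1]1.[N:8]#[N:7]`

Read from left to right, both reactions drawn here are of one class: each is a retro-Diels-Alder loss of dinitrogen from the bridged adduct of an azine and an alkene or allene.

Same in both reactions: the whole reacting core. The hydroxymethyl member and the formyl member each start from a bicycle with bridgehead carbons C3 and C1, joined by three bridges of two atoms each. One bridge is C5 and N4, double-bonded to each other, with C5 on C3 and N4 on C1. The second is N8 and N7, also double-bonded, with N8 on C3 and N7 on C1. The third is a pair of unlabelled saturated ring carbons. Two bonds break, C3-N8 and N7-C1, and no new bond forms between heavy atoms. C3-C5 rises to a double bond, C1-N4 rises to a double bond, and N4-C5 drops to a single bond. N8-N7 goes from double to triple. The one changed group sits on the unlabelled ring carbon bonded to C3: hydroxymethyl in the hydroxymethyl member, formyl in the formyl member. That puts it next to a reacting atom, C3, which loses a bond. The other unlabelled carbon, bonded to C1, carries a methyl group in both. Each member gives dinitrogen and a six-membered ring containing one nitrogen, N4, with both groups in place.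

Every barrier below is computed at B3LYP-D3(BJ)/def2-SVP in the gas phase; the zero of both barriers is the reactant at its lowest located minimum; the geometries come from B3LYP-D3(BJ)/def2-SVP for both kinds of energy, the harmonic frequencies from the same level; gaps of 1.0 kcal/mol or less are left uncalled; 298.15 K and 1 atm, ideal gas, are the conditions of the free energies.

In electronic energy, the hydroxymethyl member has a barrier of 9.5 kcal/mol and the formyl member one of 7.4 kcal/mol; between the two lies a gap of 2.1 kcal/mol, the formyl member being the lower.

For the hydroxymethyl member the barrier in free energy is 7.1 kcal/mol, for the formyl member it is 5.3 kcal/mol; the formyl member's is the lower by 1.8 kcal/mol.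

From electronic energy to free energy the hydroxymethyl member's barrier moves by -2.4 kcal/mol and the formyl member's by -2.1 kcal/mol; the gap, the formyl member's barrier less the hydroxymethyl member's, goes from -2.1 kcal/mol to -1.8 kcal/mol: a move of 0.3 kcal/mol.

For the 416 pairs counted in this class, which 385 reactions make up, the sizes of the moves have these medians: 2.2 kcal/mol for a barrier, 0.1 kcal/mol for a gap; for eight of ten gaps the move is 0.3 kcal/mol or less; of the 71 pairs with a called gap in electronic energy the order is the same in free energy for 44, the other way round for none and too close to call for 27; this pair is among those counted.

With a further pair of the class in view, take the gap in electronic energy as the estimate of the gap in free energy, usually to within 0.3 kcal/mol; a single barrier is another matter: its median move, 2.2 kcal/mol, is at least twice the gap's, 0.1 kcal/mol; what is counted is what the change of the kind of energy does to a pair's gap, not the error of the harmonic treatment.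

Worked on this pair: a move of 0.3 kcal/mol, within the allowance of 0.3 kcal/mol; and the order stands: the lower barrier is the formyl member's in electronic energy and in free energy.

How often such an estimate holds was counted on some computed cases of the class; for further cases it may hold less often.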